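What does the top of the climb look like when this ring and this alkyne meet? Start with the drawing: `FC(F)(F)[c:5]1nc[cH:1][n:2][n:3]1.CC(C)(C(=O)C(F)(F)F)[C:7]#[CH:8]>>CC(C)(C(=O)C(F)(F)F)[c:7]1[cH:1]cn[c:5](C(F)(F)F)[cH:8]1.[N:2]#[N:3]`. The step drawn here, read from left to right, is a Diels-Alder reaction of a triazine or pyridazine with an alkyne in which dinitrogen leaves in the same kinetic step. From the saddle point the path followed at this level leads down to the aromatic ring and dinitrogen and passes the bicyclic adduct's geometry without stopping at a minimum.

Now read the structures with me. Partner A is `FC(F)(F)[c:5]1nc[cH:1][n:2][n:3]1`, which bears C1, N2, N3 and C5, and partner B is `[CH:8]#[C:7]C(C)(C)C(=O)C(F)(F)F`, which bears C7 and C8. Partner A is a six-membered ring with three nitrogen atoms. The trifluoromethyl group stands on C5, and C1 carries a hydrogen. In partner B, C8 is the alkyne end with its hydrogen, and C7 carries a carbon with two methyl groups and a trifluoroacetyl group. What has to happen? C5-C8 and C1-C7 form, C5-N3 and N2-C1 break, and N2 and N3 leave as dinitrogen. So ask yourself: how long are these bonds at the saddle point? Which partner hands over electrons?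

Begin with the lengths. The ring bonds set out with C5-N3 measuring 1.33 Å at the reactant end of the path and N2-C1 measuring 1.33 Å. The optimised transition state has 2.12 Å for C5-C8 and 2.27 Å for C1-C7 and 1.38 Å for C5-N3 and 1.38 Å for N2-C1 at the transition state.

A word on the next numbers: the charges are IAO charges and the bond orders are of Wiberg's kind, in the IAO basis, at B3LYP-D3(BJ)/def2-SVP. How far has each bond come? C5-C8 stands at 26% of its change in bond order at the transition state, and C1-C7 stands at 21% of its change in bond order. C5-N3 stands at 17% of its change in bond order, and N2-C1 stands at 15% of its change in bond order. On average the four forming and breaking bonds stand at 20% of their change in bond order, and this is an early transition state. Do the two new bonds move in step? Along the path C5-C8 and C1-C7 change together. The path runs in two stages through a single transition state, with no minimum between them.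

Which partner hands over electrons? Partner B has given up 0.08 e of charge at the transition state, and partner A has taken up 0.08 e of charge at the transition state.

Now we turn to energies: energies are given in electronic energy at ωB97X-D/def2-TZVP//B3LYP-D3(BJ)/def2-SVP in the gas phase, unless something else is named, and a barrier is counted from the separated molecules. How high is the climb? The calculation gives a barrier of 22.9 kcal/mol above the separated molecules, in electronic energy at ωB97X-D/def2-TZVP//B3LYP-D3(BJ)/def2-SVP in the gas phase. What does it cost to bend each partner into shape? The electronic distortion energy of partner A at B3LYP-D3(BJ)/def2-SVP in the gas phase, 21.2 kcal/mol, is larger than that of partner B, 14.1 kcal/mol. Set the interaction beside those costs, and the 21.2 kcal/mol of electronic energy to distort partner A, the 14.1 kcal/mol of electronic energy to distort partner B and the electronic interaction energy of -20.5 kcal/mol between them add up to the barrier of 14.8 kcal/mol in electronic energy above the separated molecules at B3LYP-D3(BJ)/def2-SVP in the gas phase. And where does the step end? The path finishes with a -105.5 kcal/mol reaction energy between the separate, relaxed molecules of the two sides, in electronic energy at ωB97X-D/def2-TZVP//B3LYP-D3(BJ)/def2-SVP in the gas phase.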